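Reading the left side of `COc1ccc([C:5](=[O:7])/[CH:8]=[C:9](/C)[O:2][CH:6]=O)cc1>>COc1ccc(/[C:5]([O:7][CH:6]=O)=[CH:8]/[C:9](C)=[O:2])cc1`, C5 is a ketone carbon: it carries the carbonyl oxygen O7 and a benzene ring with a methoxy group para to C5. Next to it, C8 bears one hydrogen and shares a carbon-carbon double bond with C9. C9 carries a methyl group and the oxygen O2. O2 links C9 to C6, a formyl carbon with one hydrogen and a carbonyl oxygen of its own. The step drawn here, read from left to right, is a 1,5-shift of an acyl group between the two oxygens of an enol ester of a 1,3-dicarbonyl compound.

The reactant is a formate ester of an enol, with a ketone at the far end of its double bond. The acyl group on the move in this step is the formyl group, C6 with its hydrogen and its carbonyl oxygen. Across the C8-C9 double bond as drawn, C5 stands on the same side as O2, and the methyl group stands on the other side. Both molecules are neutral, and they are isomers: no atom enters or leaves.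

O2-C6 breaks and O7-C6 forms. Along the chain from O7 to O2, the bond orders change in turn: O7-C5 drops to a single bond, C5-C8 rises to a double bond, C8-C9 drops to a single bond, and C9-O2 rises to a double bond.

The product is a new enol formate with a new ketone. C5 now bears the benzene ring, the ester oxygen O7 and the double bond to C8, while C9 is a ketone carbon bearing the methyl group and the carbonyl oxygen O2. As drawn, O7 and C9 stand on the same side of the new double bond.

Electronic energies in the gas phase, barriers from the reactant at its lowest located minimum; both levels on geometries from B3LYP-D3(BJ)/def2-SVP. The barrier of this step: 12.7 kcal/mol at M06-2X/def2-TZVP; 11.2 kcal/mol at ωB97M-V/def2-TZVP; the move, -1.5 kcal/mol. The 160 steps of its class computed alike show -2.1 kcal/mol in the median for that change, eight of ten between -2.6 kcal/mol and -1.7 kcal/mol: this step lies over the upper end of that span. What to allow for on a next step of this class computed alike: 0.5 kcal/mol around the barrier at M06-2X/def2-TZVP with the class's median added, as in eight of ten or more of these steps. This step's own sum, 10.6 kcal/mol, misses its barrier at ωB97M-V/def2-TZVP by 0.6 kcal/mol: more than the allowance.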